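Student: Which bond goes first when this carboxylate loses carbon dioxide?

Tutor: Let us begin at the reactant end of the path and take the structures slowly, just as they are drawn: `CC(C)(C)c1c[c:7]2c(cc1F)[c:3]([C:5](=[O:2])[O-:1])[n:9][o:4]2>>CC(C)(C)c1c[c:7]([O-:4])c([C:3]#[N:9])cc1F.[C:5](=[O:2])=[O:1]`.

The step drawn here, read from left to right, is a Kemp decarboxylation, in which a 1,2-benzisoxazole-3-carboxylate loses carbon dioxide as the N-O bond breaks, drawn as one step.

Read the left side atom by atom. The anion holds a five-membered ring made of C3, N9, O4, C7 and one unlabelled carbon. C7 and that unlabelled carbon are shared with a six-membered carbon ring, and on this ring a fluorine atom and a tert-butyl group stand on neighbouring carbons. In the five-membered ring, O4 links N9 to C7. C3 carries the carboxylate carbon C5, which is bonded to O1 and O2, and the formal negative charge is drawn on O1.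

Now read the right side. Two bonds are gone: C5-C3 breaks and N9-O4 breaks. C5 leaves with O1 and O2 as carbon dioxide, so O1-C5 rises to a double bond. C3-N9 rises to a triple bond, the cyano group, and the formal negative charge is now drawn on O4, which stays on C7. The two breaking bonds are the ones to follow.

We need two conventions for the walk along the path. The setting, unless another is named: electronic energy, B3LYP-D3(BJ)/ma-def2-SVP (with p functions on hydrogen), a conductor-like polarizable continuum model of acetonitrile, with a barrier measured from the minimum at the reactant end of the path; the geometries were optimised in that medium too. By bond order is meant the Wiberg bond order in the IAO basis, by charge the IAO charge.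

Keep your eye on C5-C3 and N9-O4. 3% of the way along the stretch of the path in which the bonds change, the electronic energy at B3LYP-D3(BJ)/ma-def2-SVP (with p functions on hydrogen) in a conductor-like polarizable continuum model of acetonitrile lies 4.7 kcal/mol above the minimum at the reactant end of the path; C5-C3 measures 1.56 Å (bond order 0.87), N9-O4 measures 1.48 Å (0.98).

So, your question: do the two bonds break together, or one after the other? Along the path N9-O4 changes before C5-C3.

At what point of the path does each bond reach the midpoint of its change? N9-O4 reaches half of its change at 43% of the stretch of the path in which the bonds change, and C5-C3 reaches half of its change at 59% of that stretch. Along the path the bonds change in one stage.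

Where does the transition state lie? The transition state lies at 56% of the stretch of the path in which the bonds change.

How high is the climb to it? The calculation gives a barrier of 21.7 kcal/mol in electronic energy above the minimum at the reactant end of the path at B3LYP-D3(BJ)/ma-def2-SVP (with p functions on hydrogen) in a conductor-like polarizable continuum model of acetonitrile. Beside it stands a barrier of 29.6 kcal/mol in electronic energy above the minimum at the reactant end of the path at ωB97M-V/def2-TZVP//B3LYP-D3(BJ)/ma-def2-SVP (with p functions on hydrogen) in a conductor-like polarizable continuum model of acetonitrile.

Which of the two bonds has gone further at the transition state? N9-O4 is further along than C5-C3 at the transition state.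

Now read C5-C3 and N9-O4 once more, at the top of the climb. 56% of the way along the stretch of the path in which the bonds change, the electronic energy at B3LYP-D3(BJ)/ma-def2-SVP (with p functions on hydrogen) in a conductor-like polarizable continuum model of acetonitrile lies 21.7 kcal/mol above the minimum at the reactant end of the path; C5-C3 measures 1.81 Å (bond order 0.50), N9-O4 measures 2.13 Å (0.36).

The path goes on beyond the point at 56% of that stretch: the energy there is still 45.5 kcal/mol above the minimum at the product end of the path. The step as a whole comes with a -23.8 kcal/mol reaction energy in electronic energy between the minima at the two ends of the path at B3LYP-D3(BJ)/ma-def2-SVP (with p functions on hydrogen) in a conductor-like polarizable continuum model of acetonitrile.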